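I read the drawing before anything else. The alkyne of the tert-butoxy member is `CC(C)(C)OC[C:8]#[CH:5]`. C5 is the terminal carbon and carries one hydrogen. C8 is the internal carbon and carries a methylene. The tert-butoxy group sits on that methylene, through its oxygen. The alkyne of the (methoxycarbonyl)methyl member is `COC(=O)CC[C:8]#[CH:5]`. Again C8 carries a methylene. Here the (methoxycarbonyl)methyl group sits on it. The partner is the same in both: `C[S:1][OH:7]`. S1 carries a methyl group and O7 carries H7.

Now the step as drawn: `CC(C)(C)OC[C:8]#[CH:5].C[S:1][OH:7]>>CC(C)(C)OC/[CH:8]=[CH:5]/[S@:1](C)=[O:7]`. Two bonds form, C5-S1 and C8-H7. One breaks, O7-H7. The other member's step is `COC(=O)CC[C:8]#[CH:5].C[S:1][OH:7]>>COC(=O)CC/[CH:8]=[CH:5]/[S@@:1](C)=[O:7]`, with the same labels on the same atoms. The one change stands on the methylene next to C8. It stands on no atom that gains or loses a bond.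

What should that change do? The forecaster reasoned that the ester would act almost like a plain alkyl chain. It reasoned that the ether oxygen would pull electron density from the triple bond. The forecaster expected that pull to help sulfur reach C5 and to make C8 a better acceptor of H7. It also pictured a weak contact between the ether oxygen and the moving hydrogen. The forecaster expected the tert-butoxy member to have the lower barrier. It reasoned that saturated carbon would pass the effect on only weakly. The forecaster also guessed a size for the gap between the two barriers.

The level is ωB97M-V/def2-TZVP//B3LYP-D3(BJ)/def2-SVP in the gas phase and the energies are given in electronic energy, unless something else is named; a barrier is counted from the separated molecules. The ranking of the two members: the blind forecast that the tert-butoxy member would have the lower barrier holds: the barrier in electronic energy above the separated molecules at ωB97M-V/def2-TZVP//B3LYP-D3(BJ)/def2-SVP in the gas phase for the (methoxycarbonyl)methyl member, 14.7 kcal/mol, is higher than that for the tert-butoxy member, 12.8 kcal/mol. The blind forecast of 1.5 kcal/mol for the gap by which the tert-butoxy member would lie below the other, both barriers taken in electronic energy above the separated molecules at ωB97M-V/def2-TZVP//B3LYP-D3(BJ)/def2-SVP in the gas phase, came out 0.4 kcal/mol too small, which counts as a hit. For the change of group itself, the barrier in electronic energy above the separated molecules at ωB97M-V/def2-TZVP//B3LYP-D3(BJ)/def2-SVP in the gas phase of the (methoxycarbonyl)methyl member lies 1.9 kcal/mol above that of the tert-butoxy member.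

Now the transition states. I take the bonds one at a time. By bond order is meant the Wiberg bond order in the IAO basis, by charge the IAO charge, at B3LYP-D3(BJ)/def2-SVP. The varied group hangs off the chain at C8. The bond to ask about is C8-H7, then C5-S1, with the charges on the reacting atoms beside them. The two members are about the same in the share of its change in bond order that C8-H7 has made, the share of its change in bond order that C5-S1 has made, the charge on C8, the charge on C5, the charge on S1, the charge on O7 and the charge on H7, all at the transition state.

That leaves O7-H7. O7-H7 stands at 33% of its change in bond order at the transition state of the tert-butoxy member. O7-H7 stands at 38% of its change in bond order at the transition state of the (methoxycarbonyl)methyl member. I compare bonds inside each member next. C5-S1 is further along than O7-H7 at the transition state of the tert-butoxy member. O7-H7 and C8-H7 are about equally far along at the transition state of the (methoxycarbonyl)methyl member.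

Where does the step end? The products are `C[S@](=O)/C=C/COC(C)(C)C` and `COC(=O)CC/C=C/[S@@](C)=O`. The reaction energy in electronic energy between the separate, relaxed molecules of the two sides at ωB97M-V/def2-TZVP//B3LYP-D3(BJ)/def2-SVP in the gas phase for the tert-butoxy member, -34.2 kcal/mol, is lower than that for the (methoxycarbonyl)methyl member, -28.4 kcal/mol.

One more check on the barriers. The barrier in electronic energy above the separated molecules at B3LYP-D3(BJ)/def2-SVP in the gas phase for the tert-butoxy member, 6.3 kcal/mol, and that for the (methoxycarbonyl)methyl member, 6.8 kcal/mol, are about the same.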